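Look at the drawing, `O=[C:7]=[N:6][CH:2](O)[NH2:8]>>O=[C:7](/[N:6]=[CH:2]/O)[NH2:8]`: you find C2 carrying one hydrogen, a hydroxyl group and the amino group of N8, and bonded to N6, the nitrogen of an isocyanate group, with C7 lying between N6 and a terminal oxygen. The steps classed with this one are steps that start from one molecule, taken from a public data set and computed anew; they share one pattern of bonds with it: a carbon-nitrogen bond forms, a carbon-nitrogen bond breaks, a carbon-nitrogen single bond becomes a double bond and a carbon-nitrogen double bond becomes a single bond. For the class it counts which bonds change and which of them share an atom, nothing else in the molecule; no member has more than 10 non-hydrogen atoms.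

What do the hydrogens tell you? N8 bears two of them and N6 bears none. Which bonds have to change? The amino group passes from C2 to C7, two atoms along the chain, with N6 between them: C2-N8 breaks and the new bond N8-C7 forms. And what about N6, the atom that stays between them? In the same step, N6-C7 drops to a single bond and C2-N6 rises to a double bond. Where do the atoms stand at the saddle point? There C2, N6, C7 and N8 form a ring of four atoms. What is new in the product? C7 now bears N8 beside its oxygen and N6, a carbonyl carbon with two nitrogens on it, and C2 now bears only its hydrogen and hydroxyl group beside the double bond to N6.

Counted from the minimum at the reactant end of the path: electronic energies, gas phase, geometries from B3LYP-D3(BJ)/def2-SVP throughout. The barrier of this step: 33.8 kcal/mol at B3LYP-D3(BJ)/def2-SVP; 33.9 kcal/mol at ωB97M-V/def2-TZVP; the move, +0.1 kcal/mol. Eight of ten of the 116 steps of its class computed alike show a move between -3.4 kcal/mol and +0.4 kcal/mol, with a median of -1.3 kcal/mol: this step lies inside that span. A median move of -1.3 kcal/mol is less than the scatter around it: the allowance counts for more than the median; for a next step of this class computed alike, add the class's median to its barrier at B3LYP-D3(BJ)/def2-SVP and allow 2.1 kcal/mol either way for the barrier at ωB97M-V/def2-TZVP: of the steps counted, eight of ten or more bear that out. Taken as it is, this step's barrier at B3LYP-D3(BJ)/def2-SVP misses the one at ωB97M-V/def2-TZVP by 0.1 kcal/mol; the class's median added gives a sum of 32.5 kcal/mol, 1.4 kcal/mol away: within the allowance; here the barrier at B3LYP-D3(BJ)/def2-SVP taken as it is lies nearer than the sum. This step is one of the 116 steps counted.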